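How much of the work of closing this ring is done by the time the system reaches its saddle point? Take the drawing first: `C/[N+:3]([CH2-:5])=[CH:2]/[C:4](C)=O.COC[CH:6]=[CH2:8]>>COC[C@@H:6]1[CH2:5][N:3](C)[C@H:2]([C:4](C)=O)[CH2:8]1`. The step drawn here, read from left to right, is a 1,3-dipolar cycloaddition of an azomethine ylide to an alkene. Partner A is `[CH2-:5]/[N+:3](C)=[CH:2]\[C:4](C)=O`, which bears C2, N3, C4 and C5, and partner B is `[CH2:8]=[CH:6]COC`, which bears C6 and C8.

Now read the labels with me. In partner A, N3 carries a methyl group and has two carbons you need to watch. C2 is joined to N3 by the drawn double bond and also carries C4, a carbonyl carbon with a methyl group. C5 is the methylene end, drawn with the negative charge, while N3 bears the positive one. In partner B, C6 carries the methoxymethyl group and C8 is the bare methylene end of the alkene.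

What must change? Two bonds form, C2-C8 and C5-C6. C8-C6 drops to a single bond, and so does C2-N3. The product is a five-membered ring holding one nitrogen, and it carries no formal charges.

That leaves open questions for you. What do the new bonds look like at the saddle point? Where does that point lie between the two ends of the path? Which partner passes charge to the other, what does it cost to bend each one into shape, and how high is the climb?

This path runs through the exo transition state, with the C4 carbonyl group s-cis to the C2-N3 double bond. Its geometry has lengths of 2.49 Å for C2-C8 and 2.23 Å for C5-C6 at the transition state, and the finished ring has C2-C8 at 1.57 Å at the product end of the path and C5-C6 at 1.55 Å.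

How far does that take each bond? Here, by bond order is meant the Wiberg bond order in the IAO basis, by charge the IAO charge, at B3LYP-D3(BJ)/def2-SVP. The calculation finds a C2-C8 bond order of 0.24 at the transition state and a C5-C6 bond order of 0.35. On average the two forming bonds stand at 29% of their change in bond order, and the saddle point is early. What about the bonds already there? The same structure has a C8-C6 bond order of 1.58 at the transition state, a C2-C4 bond order of 1.16 and a C5-N3 bond order of 1.35. And is there a pause anywhere on the way? Here, along the path the bonds change in one stage.

Which way does charge go? Partner A has given up 0.07 e of charge at the transition state, and partner B has taken up 0.07 e of charge at the transition state.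

Now for the energies, and you need the convention: unless something else is named, an energy here is an electronic energy at ωB97M-V/def2-TZVP on geometries from B3LYP-D3(BJ)/def2-SVP in the gas phase and a barrier is counted from the separated molecules. What does bending the partners cost? The electronic distortion energy of partner A at B3LYP-D3(BJ)/def2-SVP in the gas phase, 10.8 kcal/mol, is larger than that of partner B, 7.3 kcal/mol. What do the two bent partners feel from each other? Between them the calculation has an electronic interaction energy of -18.0 kcal/mol between the two distorted partners at the transition state at B3LYP-D3(BJ)/def2-SVP in the gas phase.

So how high is the climb? The step needs a 3.9 kcal/mol barrier at ωB97M-V/def2-TZVP//B3LYP-D3(BJ)/def2-SVP in the gas phase, in electronic energy, above the separated molecules. And where does it end? At the ring, with a reaction energy of -57.7 kcal/mol at ωB97M-V/def2-TZVP//B3LYP-D3(BJ)/def2-SVP in the gas phase, in electronic energy, between the separate, relaxed molecules of the two sides.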